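The step joins the diene `[CH2:4]=[CH:3]/[CH:8]=[CH:5]\Cl` and the dienophile `N#C/[CH:9]=[CH:6]/Cl` to give the cyclohexene `N#C[C@H:9]1[CH2:4][CH:3]=[CH:8][C@H:5](Cl)[C@@H:6]1Cl`. In the diene, chlorine sits on the terminal carbon C5, while the other terminus, C4, is a plain methylene end. In the dienophile, the cyano group sits on C9 and chlorine on C6, on opposite sides of the double bond. The bonds C4-C9 and C5-C6 form. C4-C3, C8-C5 and C9-C6 each drop to a single bond, and C3-C8 rises to a double bond. The two chlorine-bearing carbons thus become neighbours in the product ring. At the transition state the reacting atoms form a ring of six, and its shape is endo.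

The forecaster reasoned that the cyano group should speed up the cycloaddition. It thought that the chlorine on the diene would neither help nor hinder by its electronic effect. The forecaster argued that the meeting of the two chlorines at the forming C5-C6 bond should push the barrier upward from that of a simple cyano-bearing case. For the reaction energy, the forecaster expected a strong release from turning two pi bonds into two sigma bonds, and it thought that the adjacent chlorines of the product would take something away from that release.

Any energy needs its convention stated beforehand: what follows is electronic energy at ωB97M-V/def2-TZVP on geometries from B3LYP-D3(BJ)/def2-SVP in the gas phase wherever nothing else is named, with each barrier counted from the separated molecules. For this saddle point the calculation gives a barrier of 28.7 kcal/mol in electronic energy above the separated molecules at ωB97M-V/def2-TZVP//B3LYP-D3(BJ)/def2-SVP in the gas phase. On the height of the climb, the blind forecast of 22.0 kcal/mol for the barrier in electronic energy above the separated molecules at ωB97M-V/def2-TZVP//B3LYP-D3(BJ)/def2-SVP in the gas phase was 6.7 kcal/mol too low. The product side lies at a -46.5 kcal/mol reaction energy in electronic energy between the separate, relaxed molecules of the two sides at ωB97M-V/def2-TZVP//B3LYP-D3(BJ)/def2-SVP in the gas phase. The blind forecast of -33.0 kcal/mol for the reaction energy in electronic energy between the separate, relaxed molecules of the two sides at ωB97M-V/def2-TZVP//B3LYP-D3(BJ)/def2-SVP in the gas phase was 13.5 kcal/mol too high.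

The same saddle point carries another number once the starting point of the count is moved. The two partners form a complex on the way in, and from there the optimised structures yield a barrier of 30.3 kcal/mol in electronic energy above the complex of the two partners at ωB97M-V/def2-TZVP//B3LYP-D3(BJ)/def2-SVP in the gas phase.

The remaining choice is the level applied to the unchanged geometries. Set side by side, the barrier in electronic energy above the separated molecules in the gas phase, always with the saddle point and the minima on both sides as optimised at B3LYP-D3(BJ)/def2-SVP, comes to 21.8 kcal/mol at B3LYP-D3(BJ)/def2-SVP, 33.6 kcal/mol at B3LYP/6-31G(d), 25.7 kcal/mol at B3LYP-D3(BJ)/def2-TZVP, 20.2 kcal/mol at PBE0-D3(BJ)/def2-SVP and 28.7 kcal/mol at ωB97M-V/def2-TZVP. Against the geometry's own level, going from B3LYP-D3(BJ)/def2-SVP to B3LYP/6-31G(d)//B3LYP-D3(BJ)/def2-SVP, in electronic energy in the gas phase, raises the barrier, counted from the separated molecules, by 11.9 kcal/mol. With the triple-zeta basis, going from B3LYP-D3(BJ)/def2-SVP to B3LYP-D3(BJ)/def2-TZVP//B3LYP-D3(BJ)/def2-SVP, in electronic energy in the gas phase, raises the barrier, counted from the separated molecules, by 4.0 kcal/mol. With the other functional, going from B3LYP-D3(BJ)/def2-SVP to PBE0-D3(BJ)/def2-SVP//B3LYP-D3(BJ)/def2-SVP, in electronic energy in the gas phase, lowers the barrier, counted from the separated molecules, by 1.5 kcal/mol.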